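What do the structures themselves say, with nothing assumed? The substrate `C[C@H:1]([CH3:8])[F:7]` has a central carbon, C1, that carries the fluorine F7, one hydrogen and two methyl groups. One of these methyl groups holds C8, and on C8 sits the hydrogen H8. The other partner is a bare fluoride ion, `[F-:6]`, with a full negative charge and nothing attached to it. On the product side stand `[FH:6]`, `C[CH:1]=[CH2:8]` and `[F-:7]`.

Comparing the two sides atom by atom gives the list of changes. F6-H8 forms. H8-C8 breaks. C1-F7 breaks. C8-C1, drawn single in the substrate, rises to a double bond in the alkene. The negative charge that came in on F6 is drawn at the end on F7. The transition state has the anti shape.

That list leaves several things open, and a drawing settles none of them. How high is the barrier? Where along the path does the transition state lie? Does the hydrogen leave C8 and arrive at F6 in one motion, or in two? And what is left of each bond at the product end of the path?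

Before any number can be weighed, its terms have to be fixed. For the energies, the level is B3LYP-D3(BJ)/ma-def2-SVP (with p functions on hydrogen) in a conductor-like polarizable continuum model of acetonitrile and the energies are given in electronic energy, unless something else is named; a barrier is counted from the complex of the two partners; the geometries were optimised in that medium too. For the bonds, by bond order is meant the Wiberg bond order in the IAO basis, by charge the IAO charge.

Now the path, starting near its reactant end. The things to look at there are the distance from the incoming fluoride to H8, the grip of C8 on that hydrogen, and the link between C1 and its fluorine. In the calculation, 24% into the stretch of the path in which the bonds change, the electronic energy at B3LYP-D3(BJ)/ma-def2-SVP (with p functions on hydrogen) in a conductor-like polarizable continuum model of acetonitrile stands at 14.6 kcal/mol above the complex of the two partners; F6-H8 is 1.54 Å long (bond order 0.12), H8-C8 is 1.13 Å long (0.78), C1-F7 is 1.71 Å long (0.62).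

The next thing to know is the top of the climb. The path's own level yields a 27.3 kcal/mol barrier in electronic energy above the complex of the two partners at B3LYP-D3(BJ)/ma-def2-SVP (with p functions on hydrogen) in a conductor-like polarizable continuum model of acetonitrile. Does one functional deserve trust on its own? A second treatment on the same geometries comes out as a 28.7 kcal/mol barrier in electronic energy above the complex of the two partners at ωB97M-V/def2-TZVP//B3LYP-D3(BJ)/ma-def2-SVP (with p functions on hydrogen) in a conductor-like polarizable continuum model of acetonitrile.

Where does that top sit? On the computed path the transition state comes at 45% of the stretch of the path in which the bonds change.

Then the question about the hydrogen, which is held by two bonds at once during its transfer. As for the two bonds to this hydrogen, along the path H8-C8 and F6-H8 change together.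

What remains is the product end. The points of interest are again the same three contacts: the new bond from F6 to the hydrogen, the gap between that hydrogen and C8, and the gap between C1 and the departing fluoride, along with the energy that the system keeps there. At that end of the computed path, 98% into the stretch of the path in which the bonds change, the electronic energy at B3LYP-D3(BJ)/ma-def2-SVP (with p functions on hydrogen) in a conductor-like polarizable continuum model of acetonitrile stands at 18.3 kcal/mol above the complex of the two partners; F6-H8 is 0.97 Å long (bond order 0.64), H8-C8 is 1.82 Å long (0.12), C1-F7 is 2.58 Å long (0.03).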